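How close can somebody get to the barrier and the transition state of this step from the structures alone: `C1C[N+:1]([O-:4])=[CH:9]C1.CCC[C:7]#[C:2]C>>CCC[C:7]1=[C:2](C)[O:4][N:1]2CCC[C@H:9]21`?

The forecaster in this case saw the structures, the bonds that change and what was asked, and it saw no number of the calculation. The step drawn here, read from left to right, is a 1,3-dipolar cycloaddition of a nitrone to an alkyne. Partner A is `[O-:4][N+:1]1=[CH:9]CCC1`, which bears N1, O4 and C9, and partner B is `C[C:2]#[C:7]CCC`, which bears C2 and C7. Read the drawing with me. In partner A a five-membered ring holds N1 and C9, joined by a double bond, and N1 also carries O4. N1 bears the formal plus charge and O4 the formal minus charge. In partner B the triple bond joins C7, which bears the propyl group, to C2, which bears the methyl group. Two bonds form, C9-C7 and O4-C2, and they close a new five-membered ring of C9, C7, C2, O4 and N1. C9-N1 drops to a single bond, and C7 and C2 stay joined by a double bond in the product.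

Now the reasoning from those structures. The forecaster reasoned that nothing activated the alkyne and that it had to bend both substituents out of line. It thought that the ring of partner A would help somewhat by locking the reactive geometry. These points should fix its figure for the barrier above the complex of the two partners. The forecaster reasoned that C9-C7 should stay somewhat longer than O4-C2 at the saddle point because carbon-carbon bonds were longer than carbon-oxygen bonds in the product. The forecaster expected both to be stretched well beyond their final values. It pictured the alkyne as considerably bent and the dipole as partly pyramidalized, so it expected a central transition state.

Now the calculation, one item at a time. The level is ωB97M-V/def2-TZVP//B3LYP-D3(BJ)/def2-SVP in the gas phase, the energies are given in free energy (low modes after Grimme, 1 M) and a barrier is counted from the complex of the two partners, unless something else is named. Start with the cost of deforming the partners. The electronic distortion energy of partner A at B3LYP-D3(BJ)/def2-SVP in the gas phase, 13.7 kcal/mol, and that of partner B, 12.7 kcal/mol, are about the same. The 13.7 kcal/mol of electronic energy to distort partner A, the 12.7 kcal/mol of electronic energy to distort partner B and the electronic interaction energy of -16.0 kcal/mol between them add up to the barrier of 10.4 kcal/mol in electronic energy above the separated molecules at B3LYP-D3(BJ)/def2-SVP in the gas phase. Among the frontier orbitals, the gap from the HOMO of partner B to the LUMO of partner A at B3LYP-D3(BJ)/def2-SVP, 6.3 eV, is smaller than the gap from the HOMO of partner A to the LUMO of partner B at B3LYP-D3(BJ)/def2-SVP, 7.1 eV.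

Next comes the climb that the forecaster put a figure on. The calculation arrives at a barrier of 22.5 kcal/mol in free energy (low modes after Grimme, 1 M) above the complex of the two partners at ωB97M-V/def2-TZVP//B3LYP-D3(BJ)/def2-SVP in the gas phase. The blind forecast of 26.0 kcal/mol for the barrier in free energy (low modes after Grimme, 1 M) above the complex of the two partners at ωB97M-V/def2-TZVP//B3LYP-D3(BJ)/def2-SVP in the gas phase was 3.5 kcal/mol too high. Past the saddle point the path runs to a reaction energy that comes to -35.9 kcal/mol in free energy (low modes after Grimme, 1 M) between the minima at the two ends of the path at ωB97M-V/def2-TZVP//B3LYP-D3(BJ)/def2-SVP in the gas phase.

Now the geometry, bond by bond. On the carbon side, the saddle point shows C9-C7 at 2.18 Å at the transition state. The forecast of 2.25 Å for C9-C7 was 0.07 Å too long, which counts as a hit. On the oxygen side, the optimised structure has O4-C2 at 2.12 Å. The forecast of 2.15 Å for O4-C2 was 0.03 Å too long, which counts as a hit. For comparison, the path closes with C9-C7 at 1.51 Å at the product end of the path and O4-C2 at 1.37 Å.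

How far has the step come at the saddle point? The bond orders are of Wiberg's kind, in the IAO basis and the charges are IAO charges, at B3LYP-D3(BJ)/def2-SVP. Along the path the bonds change in one stage. The new contacts carry C9-C7 with a bond order of 0.35 at the transition state and O4-C2 with a bond order of 0.30. The bonds present from the start stand at C9-N1 with a bond order of 1.35, C7-C2 with a bond order of 2.41 and O4-N1 with a bond order of 1.23. C9-C7 has made 35% of its change in bond order, and O4-C2 has made 29% of its change in bond order. The two forming bonds have made 32% of their change in bond order on average. The blind forecast that the transition state would be central does not hold: the saddle point is early.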